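At the reactant end two molecules lie side by side, and every bond is still as drawn. One is `CC[C:6](C)=[N+:9]=[N-:8]`, in which C6 carries an ethyl and a methyl group and is joined through N9 to the terminal N8. As drawn, N9 holds a formal positive charge and N8 a formal negative one. The other is `COC(=O)[CH:2]=[CH2:4]`, in which C2 bears the methyl ester group and C4 is the methylene end of the double bond.

What has to happen to reach `CC[C@:6]1(C)[N:9]=[N:8][C@@H:2](C(=O)OC)[CH2:4]1`? The product is a ring made of C6, N9, N8, C2 and C4. Two bonds form: C6-C4 is a new bond between the two carbon ends, and N8-C2 is a new bond from the terminal nitrogen to the carbon that bears the ester. Within the ring C6-N9 drops to a single bond, and C4-C2 drops to a single bond as well. The whole change reads `CC[C:6](C)=[N+:9]=[N-:8].COC(=O)[CH:2]=[CH2:4]>>CC[C@:6]1(C)[N:9]=[N:8][C@@H:2](C(=O)OC)[CH2:4]1`.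

Three things are open. How high is the climb? Where on the path does the transition state lie? And how do the two new bonds stand relative to each other there?

To follow the path a convention is needed: bond orders are Wiberg bond orders in the IAO basis, and what follows is electronic energy at B3LYP-D3(BJ)/def2-SVP in the gas phase wherever nothing else is named, with each barrier counted from the complex of the two partners.

Where do the four ends stand near the start of the stretch? The distances to look at are those between C6 and C4 and between N8 and C2. In the calculation, at 3% of the stretch of the path in which the bonds change the electronic energy at B3LYP-D3(BJ)/def2-SVP in the gas phase is 2.9 kcal/mol above the complex of the two partners, with C6-C4 at 2.61 Å (bond order 0.09), N8-C2 at 2.76 Å (0.05).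

Next comes the top of the profile, where the reacting atoms make up a ring of five atoms, with the ester carbonyl group s-cis to the reacting double bond beside it. How high is it? The optimised saddle point stands for a barrier of 8.1 kcal/mol in electronic energy above the complex of the two partners at B3LYP-D3(BJ)/def2-SVP in the gas phase. On the same geometry a second treatment yields a barrier of 9.3 kcal/mol in electronic energy above the complex of the two partners at ωB97M-V/def2-TZVP//B3LYP-D3(BJ)/def2-SVP in the gas phase.

Where does that top lie? Along the computed path the transition state comes at 36% of the stretch of the path in which the bonds change. Judged by how far the bond changes have come, the transition state is early.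

How do the two new bonds compare at that place? The bond orders say that at the transition state, N8-C2 is less advanced than C6-C4. The same two bonds can be followed over the whole stretch: C6-C4 reaches half of its change at 43% of the stretch of the path in which the bonds change, and N8-C2 reaches half of its change at 62% of that stretch. As for the form of the path, along the path the bonds change in one stage.

What remains is the product end, where the ring atoms are to be checked once again for their distances and the energy for its position. There, at 98% of the stretch of the path in which the bonds change the electronic energy at B3LYP-D3(BJ)/def2-SVP in the gas phase is 23.0 kcal/mol below the complex of the two partners, with C6-C4 at 1.57 Å (bond order 0.95), N8-C2 at 1.68 Å (0.84).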